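`N#CC[Se:1]CC#N.Clc1ccc([C:6](=[O:4])[O:2][OH:5])cc1`

Note to self: start with the neighbours of the reacting atoms. Se1 carries two methylene carbons, and each methylene bears a cyano group, so the two arms are identical. On the other molecule, the peroxy chain O5-O2 is attached through O2 to the carbonyl carbon C6, with H5 on the terminal O5. C6 sits on a benzene ring with a chlorine para to it. The reaction as drawn: `N#CC[Se:1]CC#N.Clc1ccc([C:6](=[O:4])[O:2][OH:5])cc1>>N#CC[Se:1](CC#N)=[O:5].Clc1ccc([C:6]([OH:4])=[O:2])cc1`. The step drawn here, read from left to right, is an oxidation of a selenide to the selenoxide by a peracid.

Left side: the selenide and the peracid, a para-chlorinated perbenzoic acid. Right side: the selenoxide and para-chlorobenzoic acid. None of the four molecules has a formal charge as drawn.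

In the selenoxide, Se1 is bonded to three atoms, the two methylene carbons and O5, with Se1-O5 drawn as a double bond. That bond is new. O5 passes from O2 to Se1, so the O5-O2 bond breaks. H5 passes from O5 to O4: O5-H5 breaks and H5-O4 forms.

Watch the two oxygens on C6, which swap roles as drawn. In the peracid, O4 is the carbonyl oxygen, and O2 is singly bonded to both C6 and O5. In the acid, O4 carries the former H5 and C6-O4 drops to a single bond, while O2-C6 rises to a double bond and O2 has C6 as its sole partner.

Both levels are run on one set of geometries, from B3LYP-D3(BJ)/def2-SVP; each reaction energy is taken between the separate, relaxed molecules of the two sides; electronic energies in the gas phase are used throughout. The reaction energy of this step is -23.8 kcal/mol at B3LYP-D3(BJ)/def2-SVP, -27.5 kcal/mol at ωB97M-V/def2-TZVP: a shift of -3.7 kcal/mol. In this class, with 36 steps counted, the shift has its median at -5.4 kcal/mol; -6.0 kcal/mol to -4.1 kcal/mol holds eight of ten; this step, one of those counted, lies over that span. As to a further step of the class, take 5.4 kcal/mol off the value at B3LYP-D3(BJ)/def2-SVP, and the result estimates its reaction energy at ωB97M-V/def2-TZVP; the margin is 1.3 kcal/mol (how far the span above reaches from its median); what the margin covers is the shift's spread among the counted steps, not the error of either level. For this step the rule yields -23.8 kcal/mol less 5.4 kcal/mol, that is -29.2 kcal/mol, against -27.5 kcal/mol at ωB97M-V/def2-TZVP; the difference, 1.7 kcal/mol, is outside the margin.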